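`C[BH-:8](C)[N+:5](c1cccc(Cl)c1)=[CH2:3]>>C[B:8](C)[N:5](c1cccc(Cl)c1)[CH3:3]`

`C[BH-:8](C)[N+:5](C(F)(F)F)=[CH2:3]>>C[B:8](C)[N:5](C(F)(F)F)[CH3:3]`

Read from left to right, both reactions drawn here are of one class: each is a hydride shift from boron to carbon in the Lewis adduct of a borane and an imine.

Both reactions share one reacting core. B8 carries two methyl groups and the hydrogen H8 and is bonded to N5, and N5 has a double bond to the methylene carbon C3. As drawn, B8 bears a formal negative charge and N5 a formal positive charge, and each molecule is neutral overall. In both members H8-C3 forms and B8-H8 breaks in the same step, and C3-N5 drops to a single bond. B8-N5 is drawn as a single bond on both sides of the arrow. The one group that is changed is the third substituent on N5. In the 3-chlorophenyl member it is a benzene ring, joined to N5 through a ring carbon and carrying a chlorine at the meta position. In the trifluoromethyl member it is a carbon bearing three fluorines, joined directly to N5. N5 stands between B8 and C3, so the group sits next to both atoms that exchange H8. Each product is a neutral molecule without formal charges: C3 is now a methyl group on N5, and B8 holds its two methyl groups and N5.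

The barriers are given at B3LYP-D3(BJ)/def2-SVP, in the gas phase, all of them; for either member a barrier is the height above the reactant at its lowest located minimum; the geometries come from B3LYP-D3(BJ)/def2-SVP for both kinds of energy, the harmonic frequencies from the same level; at 1.0 kcal/mol or less a gap counts as too close to call; for the free energies every molecule counts as an ideal gas at 1 atm and 298.15 K.

The barriers in electronic energy are 24.6 kcal/mol for the 3-chlorophenyl member and 18.4 kcal/mol for the trifluoromethyl member; the gap is 6.2 kcal/mol, and the lower barrier is the trifluoromethyl member's.

In free energy, the 3-chlorophenyl member has a barrier of 22.5 kcal/mol and the trifluoromethyl member one of 17.4 kcal/mol; between the two lies a gap of 5.1 kcal/mol, the trifluoromethyl member being the lower.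

Going from electronic energy to free energy, the barrier of the 3-chlorophenyl member moves by -2.1 kcal/mol, that of the trifluoromethyl member by -1.0 kcal/mol: the gap (the trifluoromethyl member's barrier less the 3-chlorophenyl member's) goes from -6.2 kcal/mol to -5.1 kcal/mol and so moves by 1.1 kcal/mol.

Over 115 counted pairs, made of 80 reactions of this class, barriers move by 0.7 kcal/mol in the median, gaps by 0.6 kcal/mol, each taken without its sign; in eight of ten pairs the gap moves by 1.3 kcal/mol at most; among the 75 pairs with a called gap in electronic energy the order is the same in free energy for 66, the other way round for none and too close to call for 9; this pair is among those counted.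

With a further pair of the class in view, the gap in free energy is estimated as the gap in electronic energy, plus or minus 1.3 kcal/mol in eight cases of ten; the barriers themselves move somewhat further: 0.7 kcal/mol in the median against 0.6 kcal/mol, less than twice as far; the 1.3 kcal/mol comes from the spread of the gaps' moves and says nothing of the error of the harmonic treatment.

The gap of this pair moves by 1.1 kcal/mol, which lies within the 1.3 kcal/mol that covers eight cases of ten; the trifluoromethyl member has the lower barrier in electronic energy and in free energy alike: the order holds.

How often such an estimate holds was counted on some computed cases of the class; for further cases it may hold less often.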